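On seeing `[O:9]=[CH2:2].C[C:6]1([NH2:7])CC[CH2:5]1>>[H]/[N:7]=[C:6](/C)CC[CH2:5][CH2:2][OH:9]`, the forecaster thought of one cyclic shift across six atoms. Read off the drawing, C5 and C6 sit in a four-membered ring, and C6 also carries a methyl group and the nitrogen N7. H7 sits on N7, while C2 is the carbon of the carbonyl group and O9 its oxygen. Two bonds must break, C5-C6 and N7-H7, and two must form, C2-C5 and O9-H7. Partner A is `C[C:6]1([NH2:7])CC[CH2:5]1`, which bears H7, C5, C6 and N7, and partner B is `[CH2:2]=[O:9]`, which bears C2 and O9.

The forecaster reasoned that opening the four-membered ring would ease the cost of breaking C5-C6. The forecaster argued that partner B would be a reactive partner, with an open carbon and a basic oxygen to take the proton. Against this, the forecaster reasoned that two strong bonds would have to stretch at once. The forecaster thought that the cyclic array would be geometrically demanding. The forecaster judged that these opposing factors would fix one figure for the barrier. At the saddle point, C5-C6 was expected to be stretched a good way and still unbroken. The forecaster reasoned that H7 would be roughly midway in its transit. The forecaster concluded that a favourable step with such a proton would have a central transition state.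

What has to be known at the outset is whether the calculation has a true saddle point here. It has one, with a single imaginary frequency of 354i cm-1. Which atoms carry that motion? O9-H7 makes up 39% of the stretching of the four forming and breaking bonds in the imaginary mode, C2-C5 makes up 32% of the stretching of the four forming and breaking bonds in the imaginary mode, and C5-C6 makes up 28% of the stretching of the four forming and breaking bonds in the imaginary mode. The remaining bond of the four is N7-H7: N7-H7 makes up 2% of the stretching of the four forming and breaking bonds in the imaginary mode.

Now the ring bond, and how far it has stretched. The path starts with a C5-C6 distance of 1.57 Å at the reactant end of the path and reaches a C5-C6 distance of 2.35 Å at the transition state. The forecast of 2.15 Å for C5-C6 was 0.20 Å too short.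

And the proton? For this bond the path starts with an N7-H7 distance of 1.02 Å at the reactant end of the path and then comes to an N7-H7 distance of 1.05 Å at the transition state. The forecast of 1.25 Å for N7-H7 was 0.20 Å too long.

Where do the two new contacts stand? The optimised structure has a C2-C5 distance of 2.29 Å and an O9-H7 distance of 1.68 Å. The finished bonds have a C2-C5 distance of 1.53 Å at the product end of the path and an O9-H7 distance of 0.97 Å.

Distances are one measure, so what do the bonds themselves say? The bond orders are of Wiberg's kind, in the IAO basis and the charges are IAO charges, at B3LYP-D3(BJ)/def2-SVP. The bond order of N7-H7 at the transition state, 0.77, is larger than that of C5-C6, 0.31. Among the two new bonds, the bond order of O9-H7 at the transition state, 0.12, is smaller than that of C2-C5, 0.38. The remaining two bonds show a C6-N7 bond order of 1.44 at the transition state and a C2-O9 bond order of 1.58. How far has each of the four come? C5-C6 has made 68% of its change in bond order, C2-C5 has made 38% of its change in bond order, and N7-H7 has made 15% of its change in bond order. For the oxygen end, O9-H7 has made 12% of its change in bond order. The four forming and breaking bonds have made 33% of their change in bond order on average. The blind forecast that the transition state would be central does not hold: this is an early transition state.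

Has charge moved between the two molecules on the way? Partner A has given up 0.26 e of charge at the transition state, and partner B has taken up 0.26 e of charge at the transition state. Two atoms can be followed on their own. The oxygen O9 carries a charge of -0.34 e on O9 at the reactant end of the path and then a charge of -0.51 e on O9 at the transition state. The carbon C5 carries a charge of -0.27 e on C5 at the reactant end of the path and then a charge of -0.43 e on C5 at the transition state.

What remains is the energy. The level is ωB97M-V/def2-TZVP//B3LYP-D3(BJ)/def2-SVP in the gas phase and the energies are given in electronic energy, unless something else is named; a barrier is counted from the complex of the two partners. What does it take to bring each molecule into shape? The electronic distortion energy of partner A at B3LYP-D3(BJ)/def2-SVP in the gas phase, 52.3 kcal/mol, is larger than that of partner B, 6.3 kcal/mol. Once distorted, the two meet with an electronic interaction energy of -27.8 kcal/mol between the two distorted partners at the transition state at B3LYP-D3(BJ)/def2-SVP in the gas phase. The step as a whole comes with a -24.5 kcal/mol reaction energy in electronic energy between the minima at the two ends of the path at ωB97M-V/def2-TZVP//B3LYP-D3(BJ)/def2-SVP in the gas phase. How high, then, is the saddle point? Keeping the structures of the saddle point and of the minima on both sides as B3LYP-D3(BJ)/def2-SVP gave them, the barrier in electronic energy above the complex of the two partners in the gas phase is 36.4 kcal/mol at B3LYP-D3(BJ)/def2-SVP, 43.9 kcal/mol at M06-2X/def2-TZVP and 45.0 kcal/mol at ωB97M-V/def2-TZVP. The blind forecast of 39.0 kcal/mol for the barrier in electronic energy above the complex of the two partners at ωB97M-V/def2-TZVP//B3LYP-D3(BJ)/def2-SVP in the gas phase was 6.0 kcal/mol too low.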